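How far along its path does the saddle point of the step `C/[N+:5]([CH2-:2])=[CH:7]/[C:4](C)=O.O=C[CH:9]=[CH2:8]>>C[N:5]1[CH2:2][C@@H:9](C=O)[CH2:8][C@H:7]1[C:4](C)=O` lie, and where does this step stand among the others of its class?

Two bonds have to be made, C7-C8 and C2-C9, and no bond has to be broken outright. C8-C9 drops to a single bond. The carbon-nitrogen double bond of the first molecule is also a single bond in the product.

The first molecule is `[CH2-:2]/[N+:5](C)=[CH:7]\[C:4](C)=O`. Its nitrogen, N5, has a formal positive charge and carries a methyl group. N5 is doubly bonded to C7 and singly bonded to C2, and C2 has a formal negative charge. The second molecule is acrolein, `[CH2:8]=[CH:9]C=O`, with a carbon-carbon double bond between C8 and C9. The product is `CC(=O)[C@@H]1C[C@H](C=O)CN1C`, a pyrrolidine: a saturated five-membered ring with one nitrogen.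

The step drawn here, read from left to right, is a 1,3-dipolar cycloaddition of an azomethine ylide to an alkene.

The three atoms C2, N5 and C7 form the ylide unit, and C8 and C9 are the two alkene carbons. Each end of the ylide unit is joined to one alkene carbon. The four reacting carbons differ in what they bear. C2 is a methylene end with two hydrogens and nothing else beyond N5. C7 has one hydrogen and carries C4, the carbonyl carbon of an acetyl group. C8 is the methylene end of the alkene. C9 has one hydrogen and bears the formyl group.

The pairing in this step is fixed by the drawn product. C7-C8 forms between the acetyl-bearing carbon and the methylene end of the alkene. C2-C9 forms between the methylene end of the ylide and the formyl-bearing carbon. The ring of the product then runs N5, C2, C9, C8, C7 and back to N5. The methyl group stays on N5, the formyl group stands on C9 and the acetyl group stands on C7, with C8 between the two carbons that carry these groups. Both C7 and C9 are drawn as stereocentres with a defined configuration. The transition state of this step has the exo shape.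

Energies are electronic, at B3LYP-D3(BJ)/def2-SVP in the gas phase, counted from the complex of the two partners; how far a bond has come means the share made of its change in Wiberg bond order between the path's two ends.

4.5 kcal/mol up to the saddle point, -38.0 kcal/mol from end to end of the path.

The saddle point in numbers: C7-C8 2.31 Å (bond order 0.33) and C2-C9 2.37 Å (bond order 0.27).

There the two forming bonds have come 28% of their way on the mean; in its class, 258 steps computed alike, the median is 27% and eight of ten lie between 20% and 30%: this step lies inside that span.

Halved at the median of their reaction energies, -43.0 kcal/mol, these steps show a median of 26% at the saddle points of the more downhill half and of 27% in the other half: within a point of each other: in this class the two halves do not part; this step is of the less downhill half.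

Three classes computed alike, in the order of their median reaction energies, each with that median and with the median of how far the bonds have come at its saddle points: this step's class, 258 steps: -43.0 kcal/mol, 27%; a 6 pi electrocyclic ring closure, 174 steps: -22.7 kcal/mol, 40%; a Cope rearrangement, 509 steps: -2.0 kcal/mol, 49%.

A next step of this step's class has 7 points to allow for around the class's median: eight of ten or more of its steps keep within that. For steps of this kind the more reliable ωB97M-V/def2-TZVP puts the reaction energy about 9 kcal/mol lower than B3LYP-D3(BJ)/def2-SVP does, which would make it about -47 kcal/mol for this step. At ωB97M-V/def2-TZVP the median reaction energy for this step's class would be about -52 kcal/mol in place of -43.0 kcal/mol.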